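`C[C:6]1=[CH:7][C@@H:9](c2ccncc2)[O:2]1>>C[C:6](/[CH:7]=[CH:9]/c1ccncc1)=[O:2]`

`C[C:6]1=[CH:7][C@H:9](Br)[O:2]1>>C[C:6](/[CH:7]=[CH:9]/Br)=[O:2]`

Read from left to right, both reactions drawn here are of one class: each is a four-electron ring opening of a 2H-oxete.

The single change between the two structures is the group on C9: a pyridine ring in the 4-pyridyl member, a bromine atom in the bromo member. Every other atom of the two drawings is identical. Each reactant is a four-membered ring of O2, C6, C7 and C9: one oxygen and three carbons. C6 and C7 share the ring's double bond. C6 carries a methyl group, C7 one hydrogen, and C9 one hydrogen plus the varied group. In the 4-pyridyl member the pyridine ring is bonded to C9 through the carbon opposite its nitrogen; in the bromo member the bromine is bonded directly to C9.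

In both reactions O2-C9 breaks, and that opens the ring. O2-C6 rises to a double bond, C7-C9 rises to a double bond, and C6-C7 drops to a single bond. The varied group stands directly on a reacting atom: C9 is one end of the bond that breaks and one end of the new double bond. Each product is an open-chain methyl ketone, with O2 as the carbonyl oxygen on C6. C7 links C6 to C9, and C6 and the varied group stand trans across C7-C9. The 4-pyridyl member's product keeps the pyridine ring on C9, the bromo member's the bromine.

A barrier means, for both members, the height above the reactant at its lowest located minimum; the kind of energy and the medium stay the same throughout: electronic energy, in the gas phase; no lower barrier is named where the two lie within 1.0 kcal/mol; both levels use one set of geometries, optimised at B3LYP-D3(BJ)/def2-SVP.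

At B3LYP-D3(BJ)/def2-SVP, the 4-pyridyl member has a barrier of 19.9 kcal/mol and the bromo member one of 20.4 kcal/mol: the two lie 0.5 kcal/mol apart, too close to call.

At B3LYP-D3(BJ)/def2-TZVP the calculation gives 17.6 kcal/mol for the 4-pyridyl member and 19.0 kcal/mol for the bromo member: the 4-pyridyl member has the lower barrier, by 1.4 kcal/mol.

The 4-pyridyl member's barrier moves by -2.3 kcal/mol from B3LYP-D3(BJ)/def2-SVP to B3LYP-D3(BJ)/def2-TZVP, the bromo member's by -1.4 kcal/mol; taken as the bromo member's barrier less the 4-pyridyl member's, the gap is +0.5 kcal/mol at B3LYP-D3(BJ)/def2-SVP and +1.4 kcal/mol at B3LYP-D3(BJ)/def2-TZVP, a move of 0.9 kcal/mol.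

With 368 pairs of 264 reactions of this class counted, barriers move by 1.8 kcal/mol in the median, gaps by 0.3 kcal/mol, each taken without its sign; in eight of ten pairs the gap moves by 0.6 kcal/mol at most; where the gap is called at B3LYP-D3(BJ)/def2-SVP, in 296 pairs, the order holds at B3LYP-D3(BJ)/def2-TZVP in 291, turns in none and is too close to call in 5; the count takes in this pair too.

When a further pair of the class is taken up, the estimate of the gap at B3LYP-D3(BJ)/def2-TZVP is the gap at B3LYP-D3(BJ)/def2-SVP, to within 0.6 kcal/mol in eight cases of ten; a single barrier is another matter: its median move, 1.8 kcal/mol, is at least twice the gap's, 0.3 kcal/mol; what is counted is what the change of level does to a pair's gap, not the error of either level.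

With 0.9 kcal/mol, the move of this pair's gap lies beyond the allowance of 0.6 kcal/mol; at B3LYP-D3(BJ)/def2-SVP the two are too close to call; at B3LYP-D3(BJ)/def2-TZVP the 4-pyridyl member has the lower barrier.

How often such an estimate holds was counted on some computed cases of the class; for further cases it may hold less often.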